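`O=[N+]([O-])c1cccc([C:6]2=[CH:1][CH:5]=[CH:8]C[CH2:7]2)c1`

Two bonds to hydrogen define this step: H7-C7 breaks and H7-C8 forms. H7 thus passes from one saturated ring carbon of `O=[N+]([O-])c1cccc([C:6]2=[CH:1][CH:5]=[CH:8]C[CH2:7]2)c1` to the far end of the diene unit, giving `O=[N+]([O-])c1cccc([C:6]2=[CH:7]C[CH2:8][CH:5]=[CH:1]2)c1`. The carbon skeleton keeps its connectivity, and the double bonds are redrawn around the migrating hydrogen. C7-C6 rises to a double bond. C6-C1 drops to a single bond. C1-C5 rises to a double bond. C5-C8 drops to a single bond. The nitrophenyl group remains on C6 on both sides, and the ring that carries the hydrogen has six members as drawn. Reactant and product are isomers that differ in the position of the diene relative to the aryl-bearing carbon.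

The saddle point and the minima on both sides were optimised at B3LYP-D3(BJ)/def2-SVP in the gas phase; every other level enters as a single point on those structures. What is open is a matter of numbers. How high is the barrier for moving H7 from C7 to C8? What does each of the other levels give for this one saddle point? How do the two isomers stand in energy?

A convention is needed at this point: what follows is electronic energy at B3LYP-D3(BJ)/def2-SVP in the gas phase wherever nothing else is named, with each barrier counted from the reactant at its lowest located minimum. For the hydrogen shift, on the geometries optimised at B3LYP-D3(BJ)/def2-SVP, the saddle point's and those of the minima on both sides, the barrier in electronic energy above the reactant at its lowest located minimum in the gas phase comes to 44.3 kcal/mol at B3LYP-D3(BJ)/def2-SVP, 45.3 kcal/mol at M06-2X/def2-TZVP, 42.3 kcal/mol at PBE0-D3(BJ)/def2-SVP and 45.4 kcal/mol at ωB97X-D/def2-SVP.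

The reaction energies are treated separately. The geometry's own level yields a 1.7 kcal/mol reaction energy in electronic energy between the separate, relaxed molecules of the two sides at B3LYP-D3(BJ)/def2-SVP in the gas phase. A single point provides a 1.1 kcal/mol reaction energy in electronic energy between the separate, relaxed molecules of the two sides at M06-2X/def2-TZVP//B3LYP-D3(BJ)/def2-SVP in the gas phase. Next stands a 1.7 kcal/mol reaction energy in electronic energy between the separate, relaxed molecules of the two sides at PBE0-D3(BJ)/def2-SVP//B3LYP-D3(BJ)/def2-SVP in the gas phase. The remaining level returns a 1.2 kcal/mol reaction energy in electronic energy between the separate, relaxed molecules of the two sides at ωB97X-D/def2-SVP//B3LYP-D3(BJ)/def2-SVP in the gas phase.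

There remain the shifts of the barrier against the geometry's own level, taken in the same order of levels. To begin, going from B3LYP-D3(BJ)/def2-SVP to M06-2X/def2-TZVP//B3LYP-D3(BJ)/def2-SVP, in electronic energy in the gas phase, moves the barrier, counted from the reactant at its lowest located minimum, by 1.0 kcal/mol, which counts as about the same. Then, going from B3LYP-D3(BJ)/def2-SVP to PBE0-D3(BJ)/def2-SVP//B3LYP-D3(BJ)/def2-SVP, in electronic energy in the gas phase, lowers the barrier, counted from the reactant at its lowest located minimum, by 1.9 kcal/mol. Finally, going from B3LYP-D3(BJ)/def2-SVP to ωB97X-D/def2-SVP//B3LYP-D3(BJ)/def2-SVP, in electronic energy in the gas phase, raises the barrier, counted from the reactant at its lowest located minimum, by 1.1 kcal/mol.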